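`c1ccc([C@@H:5]([CH3:7])[O:8][CH:2]=[O:9])nc1`

Let us start with what hangs on the reacting carbons. C5 carries a hydrogen, the methyl carbon C7, a pyridine ring joined through the carbon next to the ring nitrogen, and the oxygen O8. That oxygen belongs to a formate group: O8 is bonded to C2, and C2 bears the carbonyl oxygen O9 and one hydrogen. H7 is one of the three hydrogens on C7.

Here is the step as we draw it: `c1ccc([C@@H:5]([CH3:7])[O:8][CH:2]=[O:9])nc1>>c1ccc([CH:5]=[CH2:7])nc1.[O:8]=[CH:2][OH:9]`.

Reading across the arrow, H7-O9 forms, and H7-C7 and C5-O8 break. C7-C5 rises to a double bond, O8-C2 rises to a double bond, and C2-O9 drops to a single bond. Going round H7, C7, C5, O8, C2 and O9, we count a ring of six atoms at the transition state.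

The step drawn here, read from left to right, is an ester pyrolysis (syn elimination of an acid from a carboxylic or carbonic ester).

Now, what might this cost? The forecaster reasoned that the barrier should depend mainly on two bonds partly breaking in a constrained ring. The forecaster reasoned that some positive character should build at C5, and that the pyridine ring should delocalize it. The forecaster expected this activation to lower the barrier somewhat. For the energy balance, the forecaster reasoned that the conjugated vinyl group should offset much of the bond-energy cost, and it expected the step to end uphill.

Before we write any energy on the board, we fix our convention: unless something else is named, an energy here is an electronic energy at ωB97M-V/def2-TZVP on geometries from B3LYP-D3(BJ)/def2-SVP in the gas phase, and a barrier is counted from the reactant at its lowest located minimum.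

The climb to the saddle point comes out as a barrier of 50.3 kcal/mol in electronic energy above the reactant at its lowest located minimum at ωB97M-V/def2-TZVP//B3LYP-D3(BJ)/def2-SVP in the gas phase.

The blind forecast of 40.0 kcal/mol for the barrier in electronic energy above the reactant at its lowest located minimum at ωB97M-V/def2-TZVP//B3LYP-D3(BJ)/def2-SVP in the gas phase lies 10.3 kcal/mol under the calculated value.

So what happens to this number as we change the kind of energy? Zero-point energy is the vibrational energy a molecule retains at the bottom of its potential well, even with no heat in it.

Folding it in, we write a barrier of 45.9 kcal/mol in electronic energy with zero-point energy above the reactant at its lowest located minimum at ωB97M-V/def2-TZVP//B3LYP-D3(BJ)/def2-SVP in the gas phase.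

Next on the board goes a barrier of 45.8 kcal/mol in enthalpy above the reactant at its lowest located minimum at ωB97M-V/def2-TZVP//B3LYP-D3(BJ)/def2-SVP in the gas phase.

Moving on to free energy, we have a barrier of 45.9 kcal/mol in free energy (harmonic, 1 atm) above the reactant at its lowest located minimum at ωB97M-V/def2-TZVP//B3LYP-D3(BJ)/def2-SVP in the gas phase.

Looking at the same move in the geometry calculation, going from electronic energy to free energy (harmonic, 1 atm) at B3LYP-D3(BJ)/def2-SVP in the gas phase lowers the barrier, counted from the reactant at its lowest located minimum, by 4.4 kcal/mol.

Then we change the treatment of the low modes and find a barrier of 45.9 kcal/mol in free energy (low modes after Grimme, 1 atm) above the reactant at its lowest located minimum at ωB97M-V/def2-TZVP//B3LYP-D3(BJ)/def2-SVP in the gas phase.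

The last thing we vary is the standard state, and that brings us to a barrier of 45.9 kcal/mol in free energy (low modes after Grimme, 1 M) above the reactant at its lowest located minimum at ωB97M-V/def2-TZVP//B3LYP-D3(BJ)/def2-SVP in the gas phase.

Now let us follow the step to where it leads.

We reach a reaction energy in electronic energy between the minima at the two ends of the path at ωB97M-V/def2-TZVP//B3LYP-D3(BJ)/def2-SVP in the gas phase that comes to 9.1 kcal/mol.

The geometry calculation has a reaction energy in electronic energy between the minima at the two ends of the path at B3LYP-D3(BJ)/def2-SVP in the gas phase that comes to 8.6 kcal/mol.

The separated products give a reaction energy in electronic energy between the separate, relaxed molecules of the two sides at ωB97M-V/def2-TZVP//B3LYP-D3(BJ)/def2-SVP in the gas phase that comes to 18.0 kcal/mol.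

The blind forecast of 6.0 kcal/mol for the reaction energy in electronic energy between the separate, relaxed molecules of the two sides at ωB97M-V/def2-TZVP//B3LYP-D3(BJ)/def2-SVP in the gas phase lies 12.0 kcal/mol under the calculated value.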